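Start with the drawing: `N#C[C:8]1=[C:10](C#N)[C@H:2]2[CH2:11][CH2:3][C@@H:6]1[CH:7]=[C:4]2c1ccc(Cl)cc1>>N#C[c:8]1[c:10](C#N)[cH:2][c:4](-c2ccc(Cl)cc2)[cH:7][cH:6]1.[CH2:11]=[CH2:3]`. The two cyano groups stand on C8 and C10, the two ends of one double bond. The chlorophenyl group stands on C4, one end of the other double bond, and its partner C7 carries a plain hydrogen. The bridgehead carbons are C2 and C6. C2 has C10 and C4 as neighbours, each bearing a group, while C6 has C8, with its cyano group, and the unsubstituted C7. The remaining bridge, C11 and C3, carries no groups at all.

Two bonds break, C2-C11 and C6-C3. C3-C11 rises to a double bond, and the bridge leaves as ethene. The ring left behind carries both cyano groups and the chlorophenyl group. As drawn, from left to right, this step is a retro-Diels-Alder loss of an alkene from a bicyclooctadiene to an arene.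

The saddle point and the minima on both sides were optimised at B3LYP-D3(BJ)/def2-SVP, and every other level here is a single point on those geometries. How high is the barrier for this step? What is the energy of the whole step? How far do these numbers differ from level to level?

For the numbers that follow, barriers are counted from the reactant at its lowest located minimum; unless something else is named they are given in electronic energy, in the gas phase, at B3LYP-D3(BJ)/def2-SVP. The calculation gives a barrier of 30.9 kcal/mol in electronic energy above the reactant at its lowest located minimum at B3LYP-D3(BJ)/def2-SVP in the gas phase. The whole step carries a reaction energy of 4.5 kcal/mol in electronic energy between the separate, relaxed molecules of the two sides at B3LYP-D3(BJ)/def2-SVP in the gas phase.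

Now a second functional on the same basis set. On those same geometries the result is a barrier of 39.7 kcal/mol in electronic energy above the reactant at its lowest located minimum at ωB97X-D/def2-SVP//B3LYP-D3(BJ)/def2-SVP in the gas phase. Across the whole step stands a reaction energy of 11.3 kcal/mol in electronic energy between the separate, relaxed molecules of the two sides at ωB97X-D/def2-SVP//B3LYP-D3(BJ)/def2-SVP in the gas phase. In electronic energy in the gas phase, the change from B3LYP-D3(BJ)/def2-SVP to ωB97X-D/def2-SVP//B3LYP-D3(BJ)/def2-SVP raises the barrier, counted from the reactant at its lowest located minimum, by 8.8 kcal/mol.

Next comes that second functional on another basis set of the same family. Here the computed result is a barrier of 37.2 kcal/mol in electronic energy above the reactant at its lowest located minimum at ωB97X-D/def2-TZVP//B3LYP-D3(BJ)/def2-SVP in the gas phase. For the two sides of the reaction there is a reaction energy of 5.6 kcal/mol in electronic energy between the separate, relaxed molecules of the two sides at ωB97X-D/def2-TZVP//B3LYP-D3(BJ)/def2-SVP in the gas phase. In electronic energy in the gas phase, the change from B3LYP-D3(BJ)/def2-SVP to ωB97X-D/def2-TZVP//B3LYP-D3(BJ)/def2-SVP raises the barrier, counted from the reactant at its lowest located minimum, by 6.3 kcal/mol.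

The remaining level keeps that functional and takes a basis set from a different family. On those geometries the step has a barrier of 37.6 kcal/mol in electronic energy above the reactant at its lowest located minimum at ωB97X-D/6-311+G(d,p)//B3LYP-D3(BJ)/def2-SVP in the gas phase. The whole step now comes with a reaction energy of 7.6 kcal/mol in electronic energy between the separate, relaxed molecules of the two sides at ωB97X-D/6-311+G(d,p)//B3LYP-D3(BJ)/def2-SVP in the gas phase. In electronic energy in the gas phase, the change from B3LYP-D3(BJ)/def2-SVP to ωB97X-D/6-311+G(d,p)//B3LYP-D3(BJ)/def2-SVP raises the barrier, counted from the reactant at its lowest located minimum, by 6.7 kcal/mol.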